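I start with the ring of atoms in which the bonds change. I trace it through `Brc1ccc(/[CH:7]=[CH:2]/[O:4][CH2:5][CH:3]=[CH2:9])cc1`: C7, C2, O4, C5, C3, C9. As drawn this is an open chain, a vinyl ether joined through O4 to an allyl group. C7 carries the bromophenyl ring. C9 is the free methylene end of the allyl part.

Now I read the product, `Brc1ccc([C@H:7]([CH2:9][CH:3]=[CH2:5])[CH:2]=[O:4])cc1`. C7-C9 forms. O4-C5 breaks. C2-O4 rises to a double bond, and that gives the aldehyde. C5-C3 rises to a double bond too, and it is the new terminal alkene. C7-C2 drops to a single bond. C3-C9 drops to a single bond. One bond forms, one breaks, four change their order. I commit to that count.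

At the saddle point the reacting atoms form a ring of six atoms, and its shape is a boat. That saddle point and the minima on both sides were optimised at B3LYP-D3(BJ)/def2-SVP in the gas phase. The other levels are single points on those geometries.

What is open? How high is the barrier at the geometry's own level? What does each of the other two levels do to it?

I need a convention before any energy: unless something else is named, an energy here is an electronic energy at B3LYP-D3(BJ)/def2-SVP in the gas phase, and a barrier is counted from the reactant at its lowest located minimum.

Shifts come before the barriers themselves. I take the level with the related name at the start. In electronic energy in the gas phase, the change from B3LYP-D3(BJ)/def2-SVP to B3LYP/6-31G(d)//B3LYP-D3(BJ)/def2-SVP raises the barrier, counted from the reactant at its lowest located minimum, by 1.5 kcal/mol. Then the remaining level. In electronic energy in the gas phase, the change from B3LYP-D3(BJ)/def2-SVP to ωB97X-D/def2-TZVP//B3LYP-D3(BJ)/def2-SVP raises the barrier, counted from the reactant at its lowest located minimum, by 6.1 kcal/mol.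

Now the barriers, in the same order of levels. For this boat saddle point, the barrier in electronic energy above the reactant at its lowest located minimum in the gas phase, always with the saddle point and the minima on both sides as optimised at B3LYP-D3(BJ)/def2-SVP, comes to 29.5 kcal/mol at B3LYP-D3(BJ)/def2-SVP, 30.9 kcal/mol at B3LYP/6-31G(d) and 35.5 kcal/mol at ωB97X-D/def2-TZVP.

The reaction energies get their own turn. For the geometry's own level the calculation finds a reaction energy of -13.5 kcal/mol in electronic energy between the separate, relaxed molecules of the two sides at B3LYP-D3(BJ)/def2-SVP in the gas phase. Next I note a reaction energy of -11.0 kcal/mol in electronic energy between the separate, relaxed molecules of the two sides at B3LYP/6-31G(d)//B3LYP-D3(BJ)/def2-SVP in the gas phase. The remaining single point yields a reaction energy of -15.6 kcal/mol in electronic energy between the separate, relaxed molecules of the two sides at ωB97X-D/def2-TZVP//B3LYP-D3(BJ)/def2-SVP in the gas phase.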